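`CC(=O)c1ccc([C:3]#[CH:1])cc1.C[S:9][OH:8]`

Notes to self, one step, reaction energy. Groups at the reacting atoms: C3 is an alkyne carbon bonded to a benzene ring, and that ring has an acetyl group para to it; C1, at the other end of the triple bond, is the terminal carbon and carries one hydrogen. In the other molecule, S9 holds a methyl group and O8, and O8 holds H8. The whole step as drawn: `CC(=O)c1ccc([C:3]#[CH:1])cc1.C[S:9][OH:8]>>CC(=O)c1ccc([C:3](=[CH2:1])[S@@:9](C)=[O:8])cc1`. The step drawn here, read from left to right, is a syn addition of a sulfenic acid to an alkyne over five centres, giving the vinyl sulfoxide.

Left side, two molecules: the terminal aryl alkyne and the sulfenic acid. Right side, one molecule: the vinyl sulfoxide. New on the product side are C1-H8 and C3-S9; gone is O8-H8. H8 passes from O8 to C1, which now carries two hydrogens and is a methylene end. C3 has no hydrogen on either side: on the right it holds the ring, S9 and C1. C1-C3 is drawn triple on the left and double on the right. The sulfur-oxygen bond is drawn single on the left and double on the right. S9 carries methyl, C3 and O8 on the right, and the drawing gives it a defined configuration.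

Each reaction energy is taken between the separate, relaxed molecules of the two sides; the energies are electronic, in the gas phase; only the level of the energy changes: the geometries are those of B3LYP-D3(BJ)/def2-SVP. This step's reaction energy is -26.8 kcal/mol at B3LYP-D3(BJ)/def2-SVP and -31.4 kcal/mol at ωB97M-V/def2-TZVP; the shift is -4.6 kcal/mol. Within the class, over 289 counted steps, the median shift is -4.4 kcal/mol and eight of ten fall between -5.1 kcal/mol and -2.8 kcal/mol; among those counted, this step lies inside that span. With a further step of this class in hand, take 4.4 kcal/mol off its reaction energy at B3LYP-D3(BJ)/def2-SVP to estimate the one at ωB97M-V/def2-TZVP, allowing 1.6 kcal/mol, that span's farthest reach from its median; that margin is on the change of level alone. On this step: -26.8 kcal/mol less 4.4 kcal/mol gives -31.2 kcal/mol; the value computed at ωB97M-V/def2-TZVP is -31.4 kcal/mol, 0.2 kcal/mol away, inside the margin.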